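How much of the new carbon-oxygen bond exists at the saddle point of the step `CC(C)[C:2]#[N+:8][N-:7][C:1](C(C)(C)C)=[O:9]>>CC(C)[c:2]1[n:8][n:7][c:1](C(C)(C)C)[o:9]1`? As drawn, from left to right, this step is a ring closure of an N-acyl nitrile imine to a 1,3,4-oxadiazole.

On the left, C2 carries the isopropyl group and stands in a triple bond to N8, which bears the formal positive charge. N7 bears the formal negative charge and links N8 to C1. C1 carries the tert-butyl group and a double bond to O9. The atoms C2, N8, N7, C1 and O9 form an open chain, and joining its two ends closes the ring. The product on the right is a five-membered ring, and both formal charges are gone from it.

The drawing asks for one new bond, C2-O9, and for no bond to break. Around it the electrons are redrawn: C1-O9 drops to a single bond, N7-C1 gains double-bond character, and C2-N8 is drawn triple on the left and as a ring bond on the right. The isopropyl group sits directly on the carbon that takes the new bond, and the tert-butyl group sits on the carbon that holds the oxygen.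

The bond orders are of Wiberg's kind, in the IAO basis and the charges are IAO charges, at B3LYP-D3(BJ)/def2-SVP. Four questions remain open. How long is the new bond at the transition state, and how far has it come? What has happened to the redrawn bonds by then? Which way has charge moved on the two atoms that are joining? How high is the barrier, and where does the step end?

The closed ring has C2-O9 measuring 1.37 Å at the product end of the path. The optimised saddle structure has C2-O9 measuring 2.33 Å at the transition state and a bond order of 0.20 for C2-O9. C2-O9 stands at 15% of its change in bond order, and the saddle point is early. In the same structure the neighbouring bonds show a bond order of 1.24 for N7-C1 at the transition state, a bond order of 2.28 for C2-N8 and a bond order of 1.63 for C1-O9. The path runs in one stage.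

Now the two atoms that are joining. The carbon end has 0.08 e on C2 at the reactant end of the path and 0.17 e on C2 at the transition state. The oxygen end has -0.49 e on O9 at the reactant end of the path and -0.47 e on O9 at the transition state.

That leaves the energies. Here the level is ωB97M-V/def2-TZVP//B3LYP-D3(BJ)/def2-SVP in the gas phase, energies are told in electronic energy with zero-point energy and a barrier is measured from the reactant at its lowest located minimum, save where something else is named. The climb to this saddle point comes out as a 4.1 kcal/mol barrier at ωB97M-V/def2-TZVP//B3LYP-D3(BJ)/def2-SVP in the gas phase, in electronic energy with zero-point energy, above the reactant at its lowest located minimum. Past the saddle point lies the closed ring, with a reaction energy of -39.8 kcal/mol at ωB97M-V/def2-TZVP//B3LYP-D3(BJ)/def2-SVP in the gas phase, in electronic energy with zero-point energy, between the reactant and the product, each at its lowest located minimum.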